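`C[C:1]#[N+:8][C-:4](c1ccccc1)[CH:6]=[CH2:9]`

One bond has to be made, C1-C9, and no bond breaks outright. I read that off the reaction as drawn: `C[C:1]#[N+:8][C-:4](c1ccccc1)[CH:6]=[CH2:9]>>C[C:1]1=[N:8][C:4](c2ccccc2)=[CH:6][CH2:9]1`. The rest is a shift of bond orders. C6-C9 drops to a single bond. C4-C6 rises to a double bond. C1-N8 is drawn triple on the left and double on the right. On the left, N8 carries the formal plus charge and C4 the formal minus. On the right, no formal charge remains. The phenyl group stays on C4 and the methyl group stays on C1. The product as drawn holds a five-membered ring. I commit to that reading and name the step.

As drawn, from left to right, this step is a 1,5-electrocyclisation of a C-vinyl nitrile ylide.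

Now the open questions. How high is the saddle point on the way to closing C1-C9? And how does that height read in each kind of energy? I need a convention before I can quote anything. What follows is electronic energy at ωB97M-V/def2-TZVP on geometries from B3LYP-D3(BJ)/def2-SVP in the gas phase wherever nothing else is named, with each barrier counted from the reactant at its lowest located minimum.

I start from the bare electronic energy. The calculation places the saddle point at a barrier of 9.0 kcal/mol in electronic energy above the reactant at its lowest located minimum at ωB97M-V/def2-TZVP//B3LYP-D3(BJ)/def2-SVP in the gas phase.

Next kind: zero-point energy. With it I write down a barrier of 8.5 kcal/mol in electronic energy with zero-point energy above the reactant at its lowest located minimum at ωB97M-V/def2-TZVP//B3LYP-D3(BJ)/def2-SVP in the gas phase. Going from electronic energy to electronic energy with zero-point energy at B3LYP-D3(BJ)/def2-SVP in the gas phase moves the barrier, counted from the reactant at its lowest located minimum, by 0.5 kcal/mol, which counts as about the same.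

I move on by one kind. The step then has a barrier of 7.8 kcal/mol in enthalpy above the reactant at its lowest located minimum at ωB97M-V/def2-TZVP//B3LYP-D3(BJ)/def2-SVP in the gas phase. Going from electronic energy to enthalpy at B3LYP-D3(BJ)/def2-SVP in the gas phase lowers the barrier, counted from the reactant at its lowest located minimum, by 1.2 kcal/mol.

Free energy comes next, with every mode treated as harmonic. Here I note a barrier of 9.6 kcal/mol in free energy (harmonic, 1 atm) above the reactant at its lowest located minimum at ωB97M-V/def2-TZVP//B3LYP-D3(BJ)/def2-SVP in the gas phase. Going from electronic energy to free energy (harmonic, 1 atm) at B3LYP-D3(BJ)/def2-SVP in the gas phase moves the barrier, counted from the reactant at its lowest located minimum, by 0.6 kcal/mol, which counts as about the same.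

I change the treatment of the low modes and leave the standard state alone. The step now has a barrier of 9.3 kcal/mol in free energy (low modes after Grimme, 1 atm) above the reactant at its lowest located minimum at ωB97M-V/def2-TZVP//B3LYP-D3(BJ)/def2-SVP in the gas phase. Going from electronic energy to free energy (low modes after Grimme, 1 atm) at B3LYP-D3(BJ)/def2-SVP in the gas phase moves the barrier, counted from the reactant at its lowest located minimum, by 0.3 kcal/mol, which counts as about the same.

One setting remains. The standard state of a dissolved species is the fixed reference concentration to which its free energy is referred. I switch to that state and go back to harmonic modes. The saddle point stands at a barrier of 9.6 kcal/mol in free energy (harmonic, 1 M) above the reactant at its lowest located minimum at ωB97M-V/def2-TZVP//B3LYP-D3(BJ)/def2-SVP in the gas phase. I keep that state and bring back the other treatment of the low modes. This gives a barrier of 9.3 kcal/mol in free energy (low modes after Grimme, 1 M) above the reactant at its lowest located minimum at ωB97M-V/def2-TZVP//B3LYP-D3(BJ)/def2-SVP in the gas phase.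

Where does the step lead? The step shows a reaction energy of -52.1 kcal/mol in electronic energy between the minima at the two ends of the path at ωB97M-V/def2-TZVP//B3LYP-D3(BJ)/def2-SVP in the gas phase. The same step shows a reaction energy of -43.0 kcal/mol in electronic energy between the minima at the two ends of the path at B3LYP-D3(BJ)/def2-SVP in the gas phase.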